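Start with the groups on and next to the reacting atoms, as you find them in the reaction as drawn: `[CH3:9][OH:5].c1cc(C[CH:4]=[O:8])ccn1>>[CH2:9]=[O:5].c1cc(C[CH2:4][OH:8])ccn1`. The step drawn here, read from left to right, is an uncatalysed transfer of two hydrogens from an alcohol to a carbonyl group. What does the alcohol bring? It is methanol, `[CH3:9][OH:5]`: C9 carries three hydrogens, H9 among them, and a hydroxyl group, which is O5 with its hydrogen H5. C9 has no carbon neighbour at all. And the carbonyl partner? It is an aldehyde, `[O:8]=[CH:4]Cc1ccncc1`. C4 is double-bonded to O8 and carries one hydrogen of its own and a methylene group. That methylene links C4 to a pyridine ring. The ring has six atoms, one of them nitrogen, and the methylene stands on the carbon three bonds from that nitrogen, whichever way round you count. No bond of the ring stands among those that change, and neither does the bond from C4 to the methylene. So which bonds do change? You can read them off by following the two named hydrogens. H9 starts on C9 and ends on C4: H9-C9 breaks and H9-C4 forms. H5 starts on O5 and ends on O8: O5-H5 breaks and H5-O8 forms. The two carbon-oxygen bonds change as well: C9-O5 rises to a double bond and C4-O8 drops to a single bond. What is new on the right? Formaldehyde, `[CH2:9]=[O:5]`, in which C9 bears two hydrogens and a double bond to O5, and the alcohol `[OH:8][CH2:4]Cc1ccncc1`, in which C4 bears two hydrogens and O8 bears the former H5. On geometries from B3LYP-D3(BJ)/def2-SVP throughout: electronic energies in the gas phase, with barriers from the separated molecules. Between M06-2X/def2-TZVP and ωB97M-V/def2-TZVP this step's barrier moves by +1.5 kcal/mol: from 28.1 kcal/mol to 29.6 kcal/mol. That move has a median of +1.3 kcal/mol in its class (92 steps computed alike) and runs from +0.9 kcal/mol to +1.6 kcal/mol in eight of ten: this step lies inside that span. What to allow for on a next step of this class computed alike: 0.4 kcal/mol around the barrier at M06-2X/def2-TZVP with the class's median added, as in eight of ten or more of these steps. On this step itself 28.1 kcal/mol with the median added gives 29.4 kcal/mol, 0.2 kcal/mol from the 29.6 kcal/mol at ωB97M-V/def2-TZVP: within that allowance; without the median added the miss is 1.5 kcal/mol; this step is one of the 92 steps counted.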